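`Fc1ccc([C:9]#[N+:3][CH2-:2])cc1.CC(=O)[C:8]#[CH:5]`

Look at the two molecules on the board the way the forecaster did, with nothing but the drawings. The forecaster thought at once of a dipole adding across a triple bond in a single event. It reasoned that both new carbon-carbon bonds would grow in the same transition state. The forecaster pictured C2 as the nucleophilic end of the dipole, and it thought of C9 as the electrophilic end, but this was probably a mistake, as the nucleophilic end of such a nitrile ylide is usually the nitrile carbon, C9. In the forecaster's view the acetyl group would pull density away from C5, and C8 would be left as the alkyne carbon with the weaker appetite for electrons. From that picture of the dipole, the forecaster judged the pairing asked about to be electronically mismatched, so it expected a barrier somewhat above that of the opposite orientation. It reasoned that the barrier should still stay within easy reach, because both reactants were thought to be very reactive. What about the two lengths? The forecaster argued from the same picture that C2 would remain the strongest nucleophile and, mistakenly, that C8 could pass the incoming density on to the carbonyl group (which takes up charge from attack at C5, not at C8), so it expected C2-C8 to be the shorter contact and C9-C5 the longer one. And the position of the transition state? The forecaster reasoned that a triple bond and a high-energy ylide would be traded for a conjugated ring with two new sigma bonds, so it expected a strongly exothermic step and a saddle point reached while the fragments should still be far apart.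

Now you can turn to the calculation, and names come before anything else: partner A is `[CH2-:2][N+:3]#[C:9]c1ccc(F)cc1`, which bears C2, N3 and C9, and partner B is `[CH:5]#[C:8]C(C)=O`, which bears C5 and C8. As drawn, C9-C5 forms and C2-C8 forms, and these two bonds close the five-membered ring of `CC(=O)C1=CC(c2ccc(F)cc2)=NC1`.

Where do the two contacts stand at the saddle point? The optimised structure has a C9-C5 distance of 2.35 Å at the transition state. For that contact, the forecast of 2.55 Å for C9-C5 came out 0.20 Å too long. The other pair of atoms shows a C2-C8 distance of 2.78 Å. The forecast of 2.20 Å for C2-C8 came out 0.58 Å too short. You will want the end values as a yardstick: the ring ends up with a C9-C5 distance of 1.48 Å at the product end of the path and a C2-C8 distance of 1.50 Å.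

How is the motion over the saddle point shared out? The structure has a single imaginary frequency of 203i cm-1, and in it C9-C5 makes up 59% of the stretching of the two forming bonds in the imaginary mode.

How high is the climb? A word on conventions is needed here: energies are given in electronic energy at ωB97M-V/def2-TZVP//B3LYP-D3(BJ)/def2-SVP in the gas phase, unless something else is named, and a barrier is counted from the separated molecules. On the geometry's own footing, the 5.5 kcal/mol of electronic energy to distort partner A, the 4.1 kcal/mol of electronic energy to distort partner B and the electronic interaction energy of -11.7 kcal/mol between them add up to the barrier of -2.1 kcal/mol in electronic energy above the separated molecules at B3LYP-D3(BJ)/def2-SVP in the gas phase. The refined energy comes out as a 1.9 kcal/mol barrier in electronic energy above the separated molecules at ωB97M-V/def2-TZVP//B3LYP-D3(BJ)/def2-SVP in the gas phase. Set against that number, the blind forecast of 11.0 kcal/mol for the barrier in electronic energy above the separated molecules at ωB97M-V/def2-TZVP//B3LYP-D3(BJ)/def2-SVP in the gas phase came out 9.1 kcal/mol too high. The product side lies at a reaction energy of -100.8 kcal/mol in electronic energy between the separate, relaxed molecules of the two sides at ωB97M-V/def2-TZVP//B3LYP-D3(BJ)/def2-SVP in the gas phase.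

One question is left for you: how far have the bonds come when the saddle point is reached? Another convention applies here: charges are IAO charges and bond orders are Wiberg bond orders in the IAO basis, at B3LYP-D3(BJ)/def2-SVP. In the calculation C9-C5 stands at 20% of its change in bond order at the transition state, and C2-C8 stands at 10% of its change in bond order. Charge has moved as well, for you find that partner A has given up 0.20 e of charge at the transition state. As to the place of the saddle point along the path, the blind forecast that the transition state would be early holds: the transition state is early.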